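`C[N:6]([C:9](C(F)F)=[O:1])[SiH:7](C)C>>C/[N:6]=[C:9](\C(F)F)[O:1][SiH:7](C)C`

`C[N:6]([C:9](c1cccc(Cl)c1)=[O:1])[SiH:7](C)C>>C/[N:6]=[C:9](\c1cccc(Cl)c1)[O:1][SiH:7](C)C`

As drawn, from left to right, either reaction is a 1,3-shift of a silyl group from nitrogen to oxygen.

One thing differs between the two drawings: the group on C9. The difluoromethyl member has a carbon there bearing two fluorines and a hydrogen. The 3-chlorophenyl member has a benzene ring there, with chlorine meta to the ring carbon attached to C9. Everything else is common to both. Each starting molecule is an amide with C9 as its carbonyl carbon and O1 as its carbonyl oxygen. The amide nitrogen, N6, carries a methyl group and a dimethylsilyl group, in which Si7 holds two methyl groups and one hydrogen. In the shift, the Si7-O1 bond forms and the Si7-N6 bond breaks. N6-C9 rises to a double bond and C9-O1 drops to a single bond. The changed group sits directly on C9, the atom shared by N6-C9 and C9-O1, and its own bond to C9 stays in place. Each product is a silyl imidate: N6 keeps its methyl group and is doubly bonded to C9, while O1 links C9 to the dimethylsilyl group.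

Every barrier below is an electronic energy in the gas phase; the geometries come from B3LYP-D3(BJ)/def2-SVP for both levels; a barrier means, for both members, the height above the reactant at its lowest located minimum; at 1.0 kcal/mol or less a gap counts as too close to call.

At B3LYP/def2-SVP the calculation gives 17.4 kcal/mol for the difluoromethyl member and 13.6 kcal/mol for the 3-chlorophenyl member; the 3-chlorophenyl member's is the lower by 3.8 kcal/mol.

At B3LYP-D3(BJ)/def2-SVP, the difluoromethyl member has a barrier of 18.4 kcal/mol and the 3-chlorophenyl member one of 14.4 kcal/mol; the 3-chlorophenyl member's is the lower by 4.0 kcal/mol.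

Going from B3LYP/def2-SVP to B3LYP-D3(BJ)/def2-SVP, the barrier of the difluoromethyl member moves by +1.0 kcal/mol, that of the 3-chlorophenyl member by +0.8 kcal/mol; taken as the 3-chlorophenyl member's barrier less the difluoromethyl member's, the gap is -3.8 kcal/mol at B3LYP/def2-SVP and -4.0 kcal/mol at B3LYP-D3(BJ)/def2-SVP, a move of 0.2 kcal/mol.

For the 244 pairs counted in this class, which 171 reactions make up, barriers move by 1.0 kcal/mol in the median, gaps by 0.2 kcal/mol, each taken without its sign; in eight of ten pairs the gap moves by 0.5 kcal/mol at most; counted over the 166 pairs whose gap is called at B3LYP/def2-SVP: the same order at B3LYP-D3(BJ)/def2-SVP in 157, the other order in none, too close to call in 9; this pair is among those counted.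

Turning to a further pair of the class, carry the gap over from B3LYP/def2-SVP to B3LYP-D3(BJ)/def2-SVP unchanged and allow 0.5 kcal/mol, which covers eight cases of ten; a single barrier is another matter: its median move, 1.0 kcal/mol, is at least twice the gap's, 0.2 kcal/mol; these numbers leave aside how near either level comes to the truth.

Here the gap moves by 0.2 kcal/mol, which is within the allowance of 0.5 kcal/mol; the 3-chlorophenyl member has the lower barrier at B3LYP/def2-SVP and at B3LYP-D3(BJ)/def2-SVP alike: the order holds.

How often such an estimate holds was counted on some computed cases of the class; for further cases it may hold less often.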